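How far along its path has this step come at its saddle point, and does it stand with the others of its class?

Let us start at the reactant end of the path, where no bond has begun to change, and read the structures: `FC(F)(F)O/[CH:6]=[CH:3]/COC/[CH:1]=[CH:4]/[CH:9]=[CH2:8]>>FC(F)(F)O[C@H:6]1[CH2:8][CH:9]=[CH:4][C@H:1]2COC[C@@H:3]21`.

As drawn, from left to right, this step is an intramolecular Diels-Alder reaction.

Take the open chain on the left and walk along it from one end. C8 is a methylene end, doubly bonded to C9. C9 is singly bonded to C4, and C4 is doubly bonded to C1. These four carbons make up the diene. C1 carries a methylene group; that group is bonded to an ether oxygen, the oxygen to a second methylene group, and this second methylene group to C3. C3 is doubly bonded to C6, and C6 carries a trifluoromethoxy group through its oxygen. Both reacting parts therefore belong to one molecule, joined by a tether of three atoms: carbon, oxygen, carbon.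

Now look at what stands on the reacting atoms. C6 bears the oxygen of the trifluoromethoxy group and one hydrogen. C3 and C1 each bear a methylene group of the tether and one hydrogen, and the ether oxygen stands one atom away from each of them. C4 and C9 each bear one hydrogen, and C8 bears two.

Comparing the two sides tells us what has to change. Two new bonds appear. C8-C6 forms between the methylene end and the carbon bearing the trifluoromethoxy group. C1-C3 forms between the two carbons that carry the tether. C8-C9 drops to a single bond, C4-C1 drops to a single bond, and C6-C3 drops to a single bond. C9-C4 rises to a double bond. As drawn, no bond breaks.

On the right, C6, C8, C9, C4, C1 and C3 make up a six-membered ring, whose one double bond lies between C9 and C4. The tether closes a five-membered ring on C1 and C3, made of those two carbons, the two methylene groups and the ether oxygen. The two rings share C1-C3. The trifluoromethoxy group stays on C6, whose ring neighbours are now C8 and C3.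

Counted from the minimum at the reactant end of the path, the energies are electronic, at B3LYP-D3(BJ)/def2-SVP in the gas phase; how far a bond has come is measured by the share made of its change in Wiberg bond order from end to end of the path. The barrier comes to 23.4 kcal/mol, the reaction energy to -36.1 kcal/mol. At the saddle point C8-C6 measures 2.31 Å (bond order 0.34) and C1-C3 measures 2.17 Å (bond order 0.35). On the mean the two forming bonds have come 35% of their way at the saddle point; the 166 steps of its class computed alike show a median of 35%, eight of ten between 33% and 38%: this step lies inside that span. Halved at the median of their reaction energies, -36.3 kcal/mol, these steps show a median of 34% at the saddle points of the more downhill half and of 37% in the other half: in this class the bonds have come less far at the saddle points of the more downhill steps; this step is of the less downhill half. Three classes, computed alike and ordered by their median reaction energies, each with that median and, behind it, the median of how far the bonds have come at its saddle points: this step's own class, 166 steps: -36.3 kcal/mol, 35%; 162 steps of the kind a [3,3]-sigmatropic rearrangement of an allylic cyanate or thiocyanate to an isocyanate or isothiocyanate: -29.8 kcal/mol, 38%; 408 steps of the kind a cheletropic loss of sulfur dioxide from a 3-sulfolene to a diene: +1.1 kcal/mol, 54%. A next step of this step's class has 3 points to allow for around the class's median: eight of ten or more of its steps keep within that; less far the more downhill that next step is. At the more reliable ωB97M-V/def2-TZVP the median reaction energy for the cheletropic loss of sulfur dioxide from a 3-sulfolene to a diene would be about +14 kcal/mol in place of +1.1 kcal/mol.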